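In the reaction `COC(=O)c1ccc([CH2:5][CH2:4][Se@:1](C)=[O:7])cc1>>COC(=O)c1ccc([CH:5]=[CH2:4])cc1.C[Se:1][OH:7]`, H5-O7 forms, H5-C5 breaks and C4-Se1 breaks.

The step drawn here, read from left to right, is a selenoxide syn elimination.

What is the reactant? It is a benzene ring with two groups para to each other: a methyl ester group and a two-carbon chain. C5 is the chain carbon bonded to the ring, and it bears H5. C4 is the next carbon along, and it is bonded to Se1. Besides C4, Se1 bears a methyl group and O7, which is drawn with a double bond to selenium, and the drawing gives Se1 a defined configuration.

Where does H5 go? H5 passes from C5 to O7: H5-C5 breaks and H5-O7 forms. In the reactant, the connection between C5 and O7 runs through C4 and Se1.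

What becomes of the carbon chain? C4-Se1 breaks, and C5-C4 rises to a double bond. In the organic product, C4 is the methylene end of a vinyl group on the ring.

What becomes of the selenium? It departs in a second, small molecule, methaneselenenic acid. There Se1 has two neighbours, the methyl group and O7, the link between selenium and oxygen is drawn single, and O7 bears the former H5.

The geometries are those optimised in the gas phase, and a solvent model enters by single-point energies on them; barriers are told in electronic energy, at B3LYP-D3(BJ)/def2-SVP; a barrier is counted from the reactant at its lowest located minimum. For this step the calculation gives a barrier of 17.7 kcal/mol in the gas phase and of 18.2 kcal/mol in a conductor-like polarizable continuum model of toluene, and the shift is +0.5 kcal/mol. In the class as counted, 134 steps, the same change of medium shifts the barrier by +1.1 kcal/mol in the median, and by +0.4 kcal/mol to +1.5 kcal/mol in eight of ten; this step belongs to those counted and lies within that span. With a further step of the class in view, the barrier in the conductor-like model of toluene is estimated as the one in the gas phase plus 1.1 kcal/mol, the margin being 0.7 kcal/mol, the span's greatest distance from the median; that margin is on the change of medium alone; more than half of the median shift is margin here (0.7 kcal/mol of 1.1 kcal/mol): the direction carries to a further step, the size much less so. Carried out on this step, the rule gives 17.7 kcal/mol plus 1.1 kcal/mol, that is 18.8 kcal/mol; the barrier computed in the conductor-like model of toluene is 18.2 kcal/mol, and that leaves 0.6 kcal/mol, inside the margin; with nothing added the gap would be 0.5 kcal/mol: on this step the rule does worse than leaving the barrier as it is.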